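Question: for the cycloaddition `C/[CH:1]=[CH:2]/[CH:5]=[CH:8]/Cl.O=C/[CH:4]=[CH:6]/Cl>>C[C@@H:1]1[CH:2]=[CH:5][C@H:8](Cl)[C@H:6](Cl)[C@H:4]1C=O`, what does "the barrier" amount to, and how does the figure depend on the kind of energy quoted?

Start with the groups on the reacting atoms. In the diene `C/[CH:1]=[CH:2]/[CH:5]=[CH:8]/Cl`, C1 bears a methyl group and C8 a chlorine. In the second molecule, `O=C/[CH:4]=[CH:6]/Cl`, C4 bears the aldehyde group and C6 a chlorine. C1-C4 forms and C8-C6 forms. C1-C2, C5-C8 and C4-C6 each drop to a single bond, and C2-C5 rises to a double bond. In the product `C[C@@H]1C=C[C@H](Cl)[C@H](Cl)[C@H]1C=O` the two chlorines stand on neighbouring ring carbons, and so do the methyl and aldehyde groups. At the transition state the reacting atoms form a ring of six; its shape is exo, with the aldehyde's carbonyl group s-cis to the reacting C4-C6 double bond.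

The forecaster reasoned that the aldehyde group should make the alkene reactive. It reasoned that two chlorines meeting at one new bond should push the barrier up, and that the methyl and aldehyde groups meeting at the other should add to this. For the reaction energy, the forecaster expected a strong release from trading two pi bonds for two sigma bonds. It thought that four substituents on the ring and the lost conjugation of both molecules would take something away from that release.

Now the convention: what follows is electronic energy at ωB97M-V/def2-TZVP on geometries from B3LYP-D3(BJ)/def2-SVP in the gas phase wherever nothing else is named, with each barrier counted from the separated molecules. The calculation finds a barrier of 18.2 kcal/mol in electronic energy above the separated molecules at ωB97M-V/def2-TZVP//B3LYP-D3(BJ)/def2-SVP in the gas phase. The blind forecast of 24.0 kcal/mol for the barrier in electronic energy above the separated molecules at ωB97M-V/def2-TZVP//B3LYP-D3(BJ)/def2-SVP in the gas phase was 5.8 kcal/mol too high. On the energy of the whole step, the blind forecast of -35.0 kcal/mol for the reaction energy in electronic energy between the separate, relaxed molecules of the two sides at ωB97M-V/def2-TZVP//B3LYP-D3(BJ)/def2-SVP in the gas phase was 8.7 kcal/mol too high.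

The same saddle point can be quoted in other kinds of energy. With the vibrational ground level included, going from electronic energy to electronic energy with zero-point energy at B3LYP-D3(BJ)/def2-SVP in the gas phase raises the barrier, counted from the separated molecules, by 1.7 kcal/mol. Next, going from electronic energy to enthalpy at B3LYP-D3(BJ)/def2-SVP in the gas phase moves the barrier, counted from the separated molecules, by 0.9 kcal/mol, which counts as about the same. The free energy is a different matter: going from electronic energy to free energy (harmonic, 1 atm) at B3LYP-D3(BJ)/def2-SVP in the gas phase raises the barrier, counted from the separated molecules, by 15.4 kcal/mol, and the computed result is a barrier of 33.7 kcal/mol in free energy (harmonic, 1 atm) above the separated molecules at ωB97M-V/def2-TZVP//B3LYP-D3(BJ)/def2-SVP in the gas phase.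

The treatment of low modes after Grimme gives each vibration an entropy between that of a harmonic oscillator and that of a free rotor, closer to the rotor the softer the vibration, while zero-point energy and enthalpy stay harmonic. With it one obtains a barrier of 34.0 kcal/mol in free energy (low modes after Grimme, 1 atm) above the separated molecules at ωB97M-V/def2-TZVP//B3LYP-D3(BJ)/def2-SVP in the gas phase. What remains is the standard state. The harmonic treatment then yields a barrier of 31.8 kcal/mol in free energy (harmonic, 1 M) above the separated molecules at ωB97M-V/def2-TZVP//B3LYP-D3(BJ)/def2-SVP in the gas phase, and the treatment after Grimme yields a barrier of 32.1 kcal/mol in free energy (low modes after Grimme, 1 M) above the separated molecules at ωB97M-V/def2-TZVP//B3LYP-D3(BJ)/def2-SVP in the gas phase.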